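Notes for later. `C[C:6]([C:9](=O)[CH:4](C)[CH3:13])=[CH2:7]>>C[CH:4]=[CH2:13].C[C:6](=[C:9]=O)[CH3:7]` is the first reaction, `[H]/N=[C:12](\C)[NH:11][NH:3][NH2:1]>>[H]/N=[C:12](\C)[NH2:1].[H]/[N:11]=[N:3]/[H]` the second reaction. Which has the higher barrier, the ketone that comes apart into propene and a ketene or the nitrogen chain that comes apart into an amidine and diazene, and how far apart do the two barriers stand in electronic energy and in free energy?

Start with the first reaction. Its reactant is a ketone whose carbonyl carbon C9 carries an isopropenyl group on one side and an isopropyl group on the other. On the isopropenyl side, C6 is the alkene carbon joined to C9; it bears a methyl group and the methylene end C7. On the isopropyl side, C4 is the carbon joined to C9; it bears a hydrogen and two methyl groups, and C13 is one of those methyl groups. H13 is a hydrogen on C13. Every bond to hydrogen in the ketone is a bond to carbon: they sit on the methyl groups, on C4 and on the methylene end C7.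

Now the changes, read off the drawing. C7-H13 forms. C13-H13 breaks. C4-C9, the bond from the carbonyl carbon to the isopropyl carbon, breaks. C4-C13 rises to a double bond, C9-C6 rises to a double bond, and C6-C7 drops to a single bond. So H13 goes from C13 to C7. C7, a methylene end at the start, is a methyl group at the end, while C13, a methyl group at the start, is a methylene end. The reacting atoms form a ring of six atoms at the transition state; walking round it gives C7, H13, C13, C4, C9, C6 and back to C7. New at the end are propene, built from C4, C13 and the other methyl group of C4, and a ketene, in which C9 is doubly bonded to both C6 and its oxygen. C6 now carries two methyl groups, its old one and C7.

The second reaction starts from an amidine group with a chain of three nitrogens on it. C12 is the amidine carbon; it bears a methyl group, an imine nitrogen with its hydrogen, and N11. N11 carries N3, and N3 carries the amino end N1. N11 and N3 each bear a hydrogen. The bonds to hydrogen here sit on the methyl group, on the imine nitrogen and on the three chain nitrogens.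

The changes again. C12-N1 forms. N11-C12 breaks. N3-N1 breaks. N11-N3 rises to a double bond. So the amino end N1 leaves N3 and ends on C12, in the place of N11, with its hydrogens still on it. The reacting atoms form a ring of four atoms at the transition state: C12, N11, N3, N1 and back to C12. At the end C12 again carries a methyl group, an imine nitrogen and an amino nitrogen, which gives an amidine with N1 as its amino nitrogen. N11 and N3 leave as diazene, each keeping its hydrogen.

Now the two drawings against each other. In each, one bond forms and two break, and a chain of atoms is cut. Methyl groups outside the ring ride along in both. The first reaction carries a hydrogen atom across its ring, and that hydrogen is a member of the ring. The second reaction carries an amino group across its ring, and all four ring members are heavy atoms. The first reaction has a carbonyl oxygen and a carbon chain; the second reaction has nitrogen along its chain.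

Side by side, one or more of the bonds that form or break in the first reaction end at a hydrogen atom, in the second reaction none does; both start from one molecule and end as more than one; the two are paired because their electronic barriers lie within 5.0 kcal/mol, their heavy atoms within three, they share no molecule and are not of one class. Back in the drawing of the ketone, the oxygen stays on C9 from start to end.

Each barrier is counted from the minimum at the reactant end of the path; all stand at ωB97M-V/def2-TZVP on geometries from B3LYP-D3(BJ)/def2-SVP in the gas phase. Zero-point and thermal terms come from a frequency calculation at B3LYP-D3(BJ)/def2-SVP, at 298.15 K. The barrier of the first reaction, kind by kind, in kcal/mol: 66.9 (electronic energy), 62.2 (with zero-point energy), 62.0 (enthalpy), 62.6 (free energy, harmonic, 1 atm), 62.3 (free energy, low modes after Grimme, 1 M). For the second reaction, in kcal/mol: 63.1 in electronic energy, 61.0 with zero-point energy, 60.7 as an enthalpy, 61.4 as a free energy (harmonic, 1 atm), 61.4 as a free energy (low modes after Grimme, 1 M). A move of the standard state from 1 atm to 1 M changes neither free-energy barrier: one species goes in and one saddle point comes out in each reaction. The low modes' treatment after Grimme moves the first reaction's barrier by about -0.2 and the second's by about -0.1 kcal/mol in the last step, apart from the standard state.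

The first reaction's barrier is the higher by 3.8 kcal/mol in electronic energy; in free energy (low modes after Grimme, 1 M) no more than 1.0 kcal/mol lies between the two. Step by step, the first reaction's barrier less the second's changes by -2.6 with zero-point energy, by +0.1 on the way to enthalpy, by -0.1 on the way to free energy and by -0.3 kcal/mol in the last step: together -2.9 kcal/mol, from +3.8 kcal/mol in electronic energy to +0.9 kcal/mol in free energy (low modes after Grimme, 1 M); a plus raises the first reaction's barrier against the second's. The largest of the four parts is that of zero-point energy; among pairs of this kind (a hydrogen at the changing bonds in one reaction alone; both from one molecule to more than one) chosen as this one is, computed alike, in which one step leads at all, it is that step in 81 of every 100. Zero-point energy shifts the first reaction's barrier by -4.7 and the second reaction's by -2.1 kcal/mol; the lower of the two steps is the first reaction's.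

C13-H13 is a bond of one of the two methyl groups on C4, at the isopropyl end of the ketone. Counted off the drawings, the first reaction has twelve bonds to hydrogen at its start and the second eight. The first reaction has twelve modes above 2,500 cm-1 in the reactant and eleven at the saddle point; the second has eight and eight; in both the first count equals the number of bonds to hydrogen atoms; in the first reaction one bond to hydrogen breaks, C13-H13, and one such mode is missing at the saddle point; in the second reaction none breaks and none is missing. The first reaction's zero-point step has -4.6 from the modes above 2,500 cm-1 and -0.1 kcal/mol from all other modes together, the second's -0.7 and -1.4 kcal/mol: the part of the modes above 2,500 cm-1 is the lower in the first reaction. As in 82 of 100 pairs of this kind, the reaction with a hydrogen among the atoms whose bonds form or break has the lower zero-point step; this share is counted over all pairs of the kind, and asks only which zero-point step is the lower. Stretches of bonds to hydrogen make up the modes above 2,500 cm-1; the first reaction's saddle point has one such stretch fewer than the reactant, that of the bond to hydrogen that breaks, and that stretch's zero-point energy comes off the barrier; of the gap of 3.9 kcal/mol that the modes above 2,500 cm-1 put between the two zero-point steps, all other modes together close 1.3 kcal/mol again.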